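The reactant side holds two separate molecules, and the whole change is drawn as `CC[CH:7]=[C:5]=O.C1C[CH:9]=[CH:2]O1>>CC[C@H:7]1[C:5](=O)[C@@H:9]2CCO[C@H:2]12`. One is a ketene with an ethyl group on its terminal carbon; the other is a five-membered cyclic enol ether whose ring double bond starts at the carbon next to oxygen. Partner A is `CC[CH:7]=[C:5]=O`, which bears C5 and C7, and partner B is `[CH:9]1=[CH:2]OCC1`, which bears C2 and C9. C7-C2 forms and C5-C9 forms, which closes a four-membered ketone ring fused to the oxygen ring. Where the path begins, the two partners lie side by side in one complex.

Bond by bond, the Wiberg order (IAO basis, at B3LYP-D3(BJ)/def2-SVP) at the reactant end of the path, then at the transition state, then at the product end: C7-C2 0.00, 0.15, 0.95; C5-C9 0.01, 0.59, 0.95; C7-C5 1.73, 1.49, 0.95; C9-C2 1.83, 1.28, 0.95.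

C5 is the central ketene carbon, which carries the carbonyl oxygen, and C9 is the alkene carbon remote from the ring oxygen; C7 bears the ethyl group, and C2 is bonded to the ring oxygen. In the calculation, at the transition state C5-C9, which forms, has gone through 62% of its change in bond order, the most among the bonds that form or break, and C7-C2, which forms, through 15%, the least. Both molecules must leave their resting shapes on the way to the four-carbon ring: to reach its shape at the transition state partner A needs 26.9 kcal/mol of electronic energy and partner B 9.9 kcal/mol at B3LYP-D3(BJ)/def2-SVP in the gas phase: the larger part of the distortion is partner A's. Against this cost at C5, C7, C2 and C9 the calculation sets an electronic interaction energy of -25.2 kcal/mol between the two distorted partners at the transition state at B3LYP-D3(BJ)/def2-SVP in the gas phase.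

Atom by atom, the IAO charge, at B3LYP-D3(BJ)/def2-SVP, in e at the reactant end of the path, the transition state, the product end: C7 -0.37, -0.30, -0.18; C5 0.41, 0.30, 0.37; C9 -0.23, -0.19, -0.19; C2 0.05, 0.16, 0.08.

Among the carbons of the ketene unit, the largest shift toward negative charge among the labelled atoms on the way to the transition state is C5's: 0.11 e. On the enol ether side, at the carbon beside oxygen, the largest shift toward positive charge among the labelled atoms on the way to the transition state is C2's: 0.11 e. Added up over the changing bonds that end at one atom, the Wiberg orders at the reactant end of the path, at the transition state and at the product end come to: C5 (C5-C9 and C7-C5): 1.74, 2.08, 1.90, highest at the transition state; C2 (C7-C2 and C9-C2): 1.83, 1.43, 1.90, lowest at the transition state.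

For the closure of the cyclobutanone ring the computed result is a 17.4 kcal/mol barrier in electronic energy above the separated molecules at ωB97M-V/def2-TZVP//B3LYP-D3(BJ)/def2-SVP in the gas phase.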